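The bonds to be made in `CC(=O)[C:4]#[N+:3][S-:6].C1C[C:1](=[O:2])CCO1>>CC(=O)[C:4]1=[N:3][S:6][O:2][C:1]12CCOCC2` are C4-C1 and S6-O2, and no bond breaks outright. As drawn, from left to right, this step is a 1,3-dipolar cycloaddition of a nitrile sulfide to a carbonyl group. This way round is one of two ways in which these two partners could add; calculation alone does not settle which way such partners take in an experiment.

The nitrile sulfide `CC(=O)[C:4]#[N+:3][S-:6]` is an open chain. An acetyl group stands on C4, and C4 is triply bonded to N3. N3 carries a positive formal charge and is bonded to the terminal S6, which carries a negative formal charge. The other partner, `[O:2]=[C:1]1CCOCC1`, is a six-membered ring of five carbons and one oxygen. Its carbonyl carbon, C1, is double-bonded to O2 and bonded to two ring methylene carbons, and the ring oxygen stands opposite C1.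

The product, `CC(=O)[C:4]1=[N:3][S:6][O:2][C:1]12CCOCC2`, holds two rings that share a single carbon: the six-membered ring of the ketone partner and a new five-membered ring of two carbons, one nitrogen, one sulfur and one oxygen. The shared carbon is C1, which now bears O2, C4 and the two methylene carbons. C1-O2 drops to a single bond. C4-N3 drops from a triple to a double bond, and C4 is bonded to N3, C1 and the acetyl carbon. S6 links N3 to O2, and the product carries no formal charges.

The energies are electronic, in the gas phase; a reaction energy is the difference between the separate, relaxed molecules of the two sides; one set of geometries, optimised at B3LYP-D3(BJ)/def2-SVP, serves both levels. The reaction energy of this step is -11.1 kcal/mol at B3LYP/def2-SVP, -20.4 kcal/mol at B3LYP-D3(BJ)/def2-SVP; that is a shift of -9.3 kcal/mol. Among the 63 steps counted for this class, the median shift is -7.3 kcal/mol and eight of ten fall between -9.4 kcal/mol and -5.6 kcal/mol; this step, not one of those counted, lies inside that span. For a further step in this class, take 7.3 kcal/mol off its reaction energy at B3LYP/def2-SVP to estimate the one at B3LYP-D3(BJ)/def2-SVP; the margin is 2.1 kcal/mol, as far as that span reaches from the median; such a margin covers the move from one level to the other and says nothing of the error left at the second. Applied to this step, the rule turns -11.1 kcal/mol into -18.4 kcal/mol (less 7.3 kcal/mol), against -20.4 kcal/mol at B3LYP-D3(BJ)/def2-SVP, 2.0 kcal/mol away, inside the margin. For steps of this kind the more reliable ωB97M-V/def2-TZVP puts the reaction energy about 10 kcal/mol lower than B3LYP-D3(BJ)/def2-SVP does, which would make it about -30 kcal/mol for this step.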